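Question: what separates the two regiochemical paths open to `C[N:8]=[N+:4]=[N-:3]` and `CC(C)(C)C[C:9]#[CH:2]`?

Start with the groups on the reacting atoms. In the azide, a methyl group sits on N8, N4 stands in the middle of the chain, and N3 at the other end carries no group. In the alkyne, C2 carries a hydrogen and C9 carries a neopentyl group, joined through its methylene carbon. The branching carbon of that group stands one atom away from C9.

Two bonds form on each path, and the two paths differ in which ends meet. The substituted carbon at substituted nitrogen path, drawn as `C[N:8]=[N+:4]=[N-:3].CC(C)(C)C[C:9]#[CH:2]>>CC(C)(C)C[c:9]1[n:8](C)[n:4][n:3][cH:2]1`, forms N8-C9 and N3-C2. The substituted carbon at terminal nitrogen path, drawn as `C[N:8]=[N+:4]=[N-:3].CC(C)(C)C[C:9]#[CH:2]>>CC(C)(C)C[c:9]1[n:3][n:4][n:8](C)[cH:2]1`, forms N8-C2 and N3-C9. Each product holds a ring of five atoms. In `C[n:8]1[n:4][n:3][cH:2][c:9]1CC(C)(C)C`, C9 is bonded directly to the methyl-bearing N8, while in `C[n:8]1[cH:2][c:9](CC(C)(C)C)[n:3][n:4]1`, C2 stands between C9 and N8.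

The forecaster reasoned that neither partner carried a strong electronic push or pull. It expected electronics to leave the two transition states nearly level. The forecaster thought that the contact between groups at the forming bonds would then decide. On the path joining C9 to N8, the neopentyl and methyl groups would come into the same region of space. On the path joining C9 to N3, the neopentyl group would stand beside a bare nitrogen and the methyl group would stand beside C2. No two groups should meet there. The forecaster expected that the substituted carbon at terminal nitrogen path would have the lower barrier.

The setting, unless another is named: electronic energy, ωB97M-V/def2-TZVP//B3LYP-D3(BJ)/def2-SVP, the gas phase, with a barrier measured from the separated molecules. The blind forecast that the substituted carbon at terminal nitrogen path would have the lower barrier does not hold: the barrier in electronic energy above the separated molecules at ωB97M-V/def2-TZVP//B3LYP-D3(BJ)/def2-SVP in the gas phase on the substituted carbon at terminal nitrogen path, 20.4 kcal/mol, and that on the substituted carbon at substituted nitrogen path, 20.3 kcal/mol, are about the same.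

What do the two transition states look like? On each path the reacting atoms form a ring of five atoms at the transition state. Bond orders are Wiberg bond orders in the IAO basis and charges are IAO charges, at B3LYP-D3(BJ)/def2-SVP.

Following the path that joins C9 to N8, the saddle point has a synchronicity of 0.92 at the transition state of the substituted carbon at substituted nitrogen path. At the transition state of the substituted carbon at substituted nitrogen path, N3-C2 and N8-C9 are about equally far along. The two alkyne carbons at this point carry -0.24 e on C2 at the transition state of the substituted carbon at substituted nitrogen path and 0.00 e on C9.

Turning to the path that joins C9 to N3, the saddle point has a synchronicity of 0.97 at the transition state of the substituted carbon at terminal nitrogen path. At the transition state of the substituted carbon at terminal nitrogen path, N8-C2 and N3-C9 are about equally far along. Its two alkyne carbons carry -0.22 e on C2 at the transition state of the substituted carbon at terminal nitrogen path and -0.04 e on C9.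

Where do these saddle points stand along their paths? The transition state is early in both paths. Setting the two structures side by side, the two paths are about the same in the mean share of their change in bond order that the two forming bonds have made, the charge on N8 and the charge on N3, all at the transition state.

Now the answer to the question posed. In the calculation, the barrier in electronic energy above the separated molecules at ωB97M-V/def2-TZVP//B3LYP-D3(BJ)/def2-SVP in the gas phase of the substituted carbon at substituted nitrogen path and that of the substituted carbon at terminal nitrogen path lie 0.1 kcal/mol apart, which counts as about the same. The substituted carbon at substituted nitrogen path and the substituted carbon at terminal nitrogen path lie too close to name a winner.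

For the two ring products, the reaction energy in electronic energy between the separate, relaxed molecules of the two sides at ωB97M-V/def2-TZVP//B3LYP-D3(BJ)/def2-SVP in the gas phase on the substituted carbon at terminal nitrogen path, -74.6 kcal/mol, and that on the substituted carbon at substituted nitrogen path, -74.7 kcal/mol, are about the same. As a check on the method, the barrier in electronic energy above the separated molecules at B3LYP-D3(BJ)/def2-SVP in the gas phase on the substituted carbon at terminal nitrogen path, 14.9 kcal/mol, and that on the substituted carbon at substituted nitrogen path, 14.6 kcal/mol, are about the same.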